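`[H]/N=[CH:2]\[O:4]O[C:9](C)=[O:5]`

Four atoms carry the whole event, and at the saddle point they close a ring: C2, O4, C9 and O5. What has to be known about them? Begin with the drawn reactant, `[H]/N=[CH:2]\[O:4]O[C:9](C)=[O:5]`. There C2 is the carbon of the imine end and is bonded to O4, one of the two peroxide oxygens. The other peroxide oxygen is bonded to C9, the acetyl carbon, which carries a methyl group and the carbonyl oxygen O5.

Now the product, `[H]/N=[CH:2]\[O:5][C:9]1(C)O[O:4]1`. What has to change to get there? C2-O4 breaks. C2-O5 forms, so the imine carbon has passed from a peroxide oxygen to the former carbonyl oxygen. C9-O4 forms, and this closes a ring of C9 with both peroxide oxygens, a three-membered ring as drawn. C9-O5 drops to a single bond. The oxygen-oxygen bond stays on both sides of the arrow.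

How high is the saddle point of such an exchange, and how much of the answer belongs to the method that is asked? A word on conventions is needed before any energy: the level is B3LYP-D3(BJ)/def2-SVP in the gas phase and the energies are given in electronic energy, unless something else is named; a barrier is counted from the minimum at the reactant end of the path. The saddle point and the minima on both sides were optimised there; the other levels are single points on those geometries.

What happens to the barrier when the dispersion correction is left out of the energy? On those geometries, set against B3LYP-D3(BJ)/def2-SVP, B3LYP/def2-SVP//B3LYP-D3(BJ)/def2-SVP moves the barrier, counted from the minimum at the reactant end of the path, by 0.5 kcal/mol, which counts as about the same, both in electronic energy in the gas phase.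

And what does the third level do with the same geometries? Here, set against B3LYP-D3(BJ)/def2-SVP, ωB97M-V/def2-TZVP//B3LYP-D3(BJ)/def2-SVP moves the barrier, counted from the minimum at the reactant end of the path, by 0.8 kcal/mol, which counts as about the same, both in electronic energy in the gas phase.

With the shifts known, what are the barriers themselves? In the calculation, keeping the structures of the saddle point and of the minima on both sides as B3LYP-D3(BJ)/def2-SVP gave them, the barrier in electronic energy above the minimum at the reactant end of the path in the gas phase is 67.5 kcal/mol at B3LYP-D3(BJ)/def2-SVP, 68.0 kcal/mol at B3LYP/def2-SVP and 66.6 kcal/mol at ωB97M-V/def2-TZVP.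

One question is left: where does the product end of the path lie against the reactant end? The geometry's own level yields a reaction energy of 23.4 kcal/mol in electronic energy between the minima at the two ends of the path at B3LYP-D3(BJ)/def2-SVP in the gas phase. The second level has a reaction energy of 23.7 kcal/mol in electronic energy between the minima at the two ends of the path at B3LYP/def2-SVP//B3LYP-D3(BJ)/def2-SVP in the gas phase. From the third level comes a reaction energy of 21.2 kcal/mol in electronic energy between the minima at the two ends of the path at ωB97M-V/def2-TZVP//B3LYP-D3(BJ)/def2-SVP in the gas phase.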